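A forecaster working blind could see the structures, the bonds that change, the level of theory and the medium, and could see no number from the calculation. The step in front of it was `O=Cc1ccc([C:5]2=[CH:4][C:2](=[O:1])[C:3](=[O:7])[O:6]2)cc1>>O=Cc1ccc([C:5]([CH:4]=[C:2]=[O:1])=[O:6])cc1.[C-:3]#[O+:7]`. The step drawn here, read from left to right, is a loss of carbon monoxide from a furan-2,3-dione to an alpha-oxoketene.

The reactant holds a five-membered ring. Going round it, O6 is bonded to C3, C3 to C2, C2 to C4, C4 to C5 and C5 back to O6. C3 carries the exocyclic oxygen O7, C2 carries the exocyclic oxygen O1, and a double bond joins C4 to C5. C4 bears a hydrogen, and C5 bears a benzene ring with a formyl group in the para position. The carbon monoxide on the right is made of C3 and O7, so O6-C3 and C3-C2 must both break. O1, C2, C4, C5 and O6 stay joined in an open chain, in which C2-C4 rises to a double bond, C4-C5 drops to a single bond and O6-C5 rises to a double bond, while in the departing carbon monoxide C3-O7 rises to a triple bond.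

The forecaster reasoned that a bond between two carbonyl carbons would be weak and long in the reactant. It reasoned that adjacent carbonyl groups would repel each other. The forecaster judged O6-C3 to be a normal ester-type bond that should have some partial double-bond character from the lone pair on the ring oxygen. From this contrast the forecaster expected the carbon-carbon bond at the transition state to be stretched well beyond the carbon-oxygen bond. The forecaster pictured the new ketene and the new aryl ketone appearing as the ring opened. It thought that considerable product character would build up at the transition state. The forecaster reasoned that the ring would be traded for a very stable diatomic and a conjugated acyl ketene. That trade should leave the transition state central, and it should give a barrier within reach of heating. The forecaster guessed one figure for the barrier and one for each breaking bond.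

The optimised saddle point has a single imaginary frequency of 266i cm-1. The path has a single stage. For the energies that come next, barriers are counted from the reactant at its lowest located minimum; unless something else is named they are given in electronic energy, in the gas phase, at ωB97M-V/def2-TZVP//B3LYP-D3(BJ)/def2-SVP. Between the two sides of the step lies a reaction energy in electronic energy between the separate, relaxed molecules of the two sides at ωB97M-V/def2-TZVP//B3LYP-D3(BJ)/def2-SVP in the gas phase that comes to 13.7 kcal/mol. Over the same step the calculation gives a 27.7 kcal/mol barrier in electronic energy above the reactant at its lowest located minimum at ωB97M-V/def2-TZVP//B3LYP-D3(BJ)/def2-SVP in the gas phase. The blind forecast of 32.0 kcal/mol for the barrier in electronic energy above the reactant at its lowest located minimum at ωB97M-V/def2-TZVP//B3LYP-D3(BJ)/def2-SVP in the gas phase came out 4.3 kcal/mol too high.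

The geometry comes next. Along the path the calculation has an O6-C3 distance of 1.39 Å at the reactant end of the path and an O6-C3 distance of 2.08 Å at the transition state. The forecast of 1.80 Å for O6-C3 came out 0.28 Å too short. For the carbon-carbon bond the matching pair is a C3-C2 distance of 1.56 Å at the reactant end of the path and a C3-C2 distance of 2.07 Å at the transition state. The forecast of 2.05 Å for C3-C2 came out 0.02 Å too short, which counts as a hit. The guess that the carbon-carbon bond would be stretched well beyond the carbon-oxygen bond does not hold: O6-C3 has lengthened more.

Turning to the electrons, the charges are IAO charges and the bond orders are of Wiberg's kind, in the IAO basis, at B3LYP-D3(BJ)/def2-SVP. On the departing carbon the path pairs a charge of 0.47 e on C3 at the reactant end of the path with a charge of 0.28 e on C3 at the transition state. Its ring neighbour has a charge of 0.30 e on C2 at the reactant end of the path and a charge of 0.43 e on C2 at the transition state. The ring oxygen has a charge of -0.32 e on O6 at the reactant end of the path and a charge of -0.42 e on O6 at the transition state.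

In the opening chain the computed structure shows an O6-C5 bond order of 1.56, a C2-C4 bond order of 1.44 and a C4-C5 bond order of 1.21. The ketene end carries a C2-O1 bond order of 1.95, and the departing unit carries a C3-O7 bond order of 2.40. Of the two breaking bonds, the bond order of C3-C2 at the transition state, 0.36, is larger than that of O6-C3, 0.24. O6-C3 has made 76% of its change in bond order at the transition state, and C3-C2 has made 58% of its change in bond order. Along the path C3-C2 lags behind O6-C3. As for the motion across the barrier, O6-C3 makes up 35% of the stretching of the two breaking bonds in the imaginary mode, while C3-C2 makes up 65% of the stretching of the two breaking bonds in the imaginary mode. The two breaking bonds have made 67% of their change in bond order on average at the transition state, with a synchronicity of 0.87 at the transition state. The blind forecast that the transition state would be central does not hold: this is a late transition state.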